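The reactant `C[C:8]1=[CH:5][C:9]2(C)C(=O)C[C:6]12N` is built from two four-membered rings that share one edge, the bond C6-C9. One of the rings holds the double bond between C8 and C5, and C8 bears a methyl group. The other ring holds a ketone carbonyl and a methylene group. C6 carries the amino group and is joined to the methylene carbon. C9 carries a methyl group and is joined directly to the carbonyl carbon. In the product `C[C:8]1=[C:6](N)CC(=O)[C:9](C)=[CH:5]1` the shared edge is gone and a single six-membered ring remains. As drawn, C6-C9 breaks, C6-C8 rises to a double bond, C8-C5 drops to a single bond, and C9-C5 rises to a double bond. The amino group then stands on one end of the new diene, and the carbonyl group adjoins the other end at C9.

From the structures alone a forecaster reasoned as follows. The forecaster argued that the fused skeleton forbids the usual twisting motion of a four-membered ring with a double bond, so that the opening should pass through a transition state with radical character at C6 and C9. Such an opening would normally be costly. The forecaster thought that the amino group on C6 should stabilise the developing centre there, and that the carbonyl group next to C9 should delocalise the one at C9. The barrier was therefore expected to lie below that of an unsubstituted skeleton of the same kind. The forecaster reasoned that a strongly energy-releasing step should have no late transition state, and that the shared bond would still need to stretch a good way before the new conjugation could help. It thought of the motion as a single elongation with the ring flattening along with it.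

Two conventions are needed for the path itself: barriers are counted from the minimum at the reactant end of the path; unless something else is named they are given in electronic energy, in the gas phase, at B3LYP-D3(BJ)/def2-SVP, and by bond order is meant the Wiberg bond order in the IAO basis, by charge the IAO charge. The quantity to watch throughout is the shared edge of the two rings. Near the reactant end, at 26% of the stretch of the path in which the bonds change the electronic energy at B3LYP-D3(BJ)/def2-SVP in the gas phase is 5.7 kcal/mol above the minimum at the reactant end of the path, with C6-C9 at 1.71 Å (bond order 0.79). The next thing to look for is the summit of the profile, and the transition state comes at 67% of the stretch of the path in which the bonds change. Its height in the calculation is an 11.6 kcal/mol barrier in electronic energy above the minimum at the reactant end of the path at B3LYP-D3(BJ)/def2-SVP in the gas phase. Single-point energies on the same geometries give a 17.1 kcal/mol barrier in electronic energy above the minimum at the reactant end of the path at ωB97M-V/def2-TZVP//B3LYP-D3(BJ)/def2-SVP in the gas phase. Against these heights, the blind forecast of 27.0 kcal/mol for the barrier in electronic energy above the minimum at the reactant end of the path at B3LYP-D3(BJ)/def2-SVP in the gas phase came out 15.4 kcal/mol too high. Beyond the summit the same bond is followed toward the product end, where at 98% of the stretch of the path in which the bonds change the electronic energy at B3LYP-D3(BJ)/def2-SVP in the gas phase is 6.6 kcal/mol above the minimum at the reactant end of the path, with C6-C9 at 2.42 Å (bond order 0.13). On the location of the saddle point, the blind forecast that the transition state would be central holds: judged by how far the bond changes have come, the transition state is central. The forecast that the path would run in one stage holds: along the path the bonds change in one stage.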